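In `C[C@@:8]1(c2ccoc2)[CH2:4][O:3][C:9]1=O>>C[C:8](c1ccoc1)=[C:9]=O.[CH2:4]=[O:3]` the bonds C8-C4 and O3-C9 have to break, and C8-C9 and C4-O3 each rise to a double bond. As drawn, from left to right, this step is a [2+2] cycloreversion of a beta-lactone to a ketene and a carbonyl compound. The reactant, `C[C@@:8]1(c2ccoc2)[CH2:4][O:3][C:9]1=O`, contains a four-membered ring of C8, C4, O3 and C9: three ring carbons and one ring oxygen. C9 is the carbonyl carbon of the lactone; it bears an exocyclic oxygen through a double bond and has C8 and O3 as its ring neighbours. O3 is single-bonded to C9 and to C4. C4 is a methylene carbon with two hydrogens, bonded to O3 and to C8. C8 is the quaternary carbon of the ring: beside C4 and C9 it carries a methyl group and a furan ring, joined through the furan carbon at the beta position to the furan oxygen. With four different substituents, C8 is a stereocentre, and the drawing fixes its configuration. The methyl group and the furan ring stand on C8 alone and stay attached to it through the step; the bonds of the furan ring are absent from the list of changes. The two breaking bonds, C8-C4 and O3-C9, share no atom, so the four-membered ring comes apart into two molecules, one holding C8 and C9, the other C4 and O3. One product, `C[C:8](=[C:9]=O)c1ccoc1`, is a ketene with a new C8-C9 double bond: C9 now bears two double bonds, and C8 keeps the methyl group and the furan ring and is a stereocentre no more. The other, `[CH2:4]=[O:3]`, is formaldehyde, with a new C4-O3 double bond. Geometries from B3LYP-D3(BJ)/def2-SVP; on them electronic energies in the gas phase, barriers from the reactant at its lowest located minimum. Between B3LYP-D3(BJ)/def2-SVP and ωB97M-V/def2-TZVP this step's barrier moves by +6.1 kcal/mol: from 57.5 kcal/mol to 63.6 kcal/mol. Over 161 steps of the class, computed alike, that change has a median of +5.4 kcal/mol; its middle eight tenths run from +3.5 kcal/mol to +7.9 kcal/mol: this step lies inside that span. The barrier at B3LYP-D3(BJ)/def2-SVP with the class's median added came within 2.5 kcal/mol of the barrier at ωB97M-V/def2-TZVP in eight of ten or more of these steps: allow for as much on a next step of the class. This step's own sum, 62.9 kcal/mol, misses its barrier at ωB97M-V/def2-TZVP by 0.7 kcal/mol: within the allowance.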